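In `CS[CH:2]=[C:5]=O.C1C[CH:3]=[CH:6]O1>>CS[C@@H:2]1[C:5](=O)[C@H:6]2OCC[C@@H:3]12`, the ketene carbon C2 carries a methylthio group, attached through sulfur, and one hydrogen, while its partner C5 carries the ketene oxygen and no other group. The step drawn here, read from left to right, is a [2+2] cycloaddition of a ketene with an alkene to a cyclobutanone. The alkene is a five-membered ring built from one oxygen, two methylene carbons and the pair C3 and C6. C6 is bonded straight to the ring oxygen and bears one hydrogen. C3 bears one hydrogen as well, and its other neighbour is a ring methylene. Neither alkene carbon carries a group outside that ring.

Now the bonds. Two bonds form between the molecules. C2-C3 joins the sulfur-bearing ketene carbon to the alkene carbon next to the ring methylene. C5-C6 joins the ketene carbon that holds the oxygen to the alkene carbon next to the ring oxygen. Inside the ketene, C2-C5 drops to a single bond. Inside the alkene, C6-C3 drops to a single bond. The double bond from C5 to its oxygen stays as drawn, and so do the link to sulfur on C2 and the link to the ring oxygen on C6.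

New in the product is a four-membered ring of C2, C5, C6 and C3, with C5 as its carbonyl carbon, and this ring shares the C6-C3 bond with the five-membered ring. C2, C3 and C6 are each drawn with a defined configuration.

Electronic energies in the gas phase, barriers from the separated molecules; both levels on geometries from B3LYP-D3(BJ)/def2-SVP. From B3LYP-D3(BJ)/def2-SVP to B3LYP-D3(BJ)/def2-TZVP this step's barrier goes from 17.8 kcal/mol to 21.0 kcal/mol: by +3.2 kcal/mol. Of its class 86 steps are computed alike: for them that move has a median of +2.9 kcal/mol, and eight of ten lie between +2.0 kcal/mol and +4.0 kcal/mol: this step lies inside that span. The barrier at B3LYP-D3(BJ)/def2-SVP with the class's median added came within 1.1 kcal/mol of the barrier at B3LYP-D3(BJ)/def2-TZVP in eight of ten or more of these steps: allow for as much on a next step of the class. For this step too the sum came within the allowance: 20.7 kcal/mol, 0.3 kcal/mol from its barrier at B3LYP-D3(BJ)/def2-TZVP.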